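The bonds to make in `CC(=O)[N-:8]/[N+:3](C)=[N:7]/C(F)F.Cl[C:9]#[CH:2]>>CC(=O)[N:8]1[N:3](C)[N:7](C(F)F)[CH:2]=[C:9]1Cl` are N7-C2 and N8-C9. N7 takes C2. N8 takes C9. N7-N3 drops to a single bond. C2-C9 is drawn triple on the left and double on the right. The drawn product has a five-membered ring: N8, N3, N7, C2, C9.

Now the partners. `CC(=O)[N-:8]/[N+:3](C)=[N:7]/C(F)F` is common to both reactions. N8 carries the formal negative charge and an acetyl group. N3 carries the formal positive charge and a methyl group. N7 carries the difluoromethyl group. The other partner is `C#CCl` in the chloro member and `C#CC(F)(F)F` in the trifluoromethyl member. That is the one change.

Where does it sit? The varied group stands on C9. C9 is itself an atom of the new bond N8-C9. The change is directly on a reacting atom. C2 is its neighbour. C2 carries hydrogen in both members and belongs to the other new bond, N7-C2.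

I have my questions. What does the swap on C9 do to the barrier? What has happened at N8-C9 and N7-C2 at each transition state? What charge sits on C2, the neighbour of the changed carbon? Where does each reaction end?

I need a convention for energies now. Energies are given in electronic energy at ωB97M-V/def2-TZVP//B3LYP-D3(BJ)/def2-SVP in the gas phase, unless something else is named, and a barrier is counted from the separated molecules. Then the swap itself: going from the chloro member to the trifluoromethyl member lowers the barrier in electronic energy above the separated molecules at ωB97M-V/def2-TZVP//B3LYP-D3(BJ)/def2-SVP in the gas phase by 3.7 kcal/mol, from 16.0 kcal/mol to 12.3 kcal/mol. I check the pair at the geometry's own level too. The barrier in electronic energy above the separated molecules at B3LYP-D3(BJ)/def2-SVP in the gas phase for the chloro member, 8.7 kcal/mol, is higher than that for the trifluoromethyl member, 4.8 kcal/mol.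

Now I open each transition state. Charges are IAO charges and bond orders are Wiberg bond orders in the IAO basis, at B3LYP-D3(BJ)/def2-SVP. The transition state is early in both members.

I take N8-C9 next, the bond on the changed carbon. Then N7-C2. How far has each member taken these two bonds, and how evenly? What charge sits on N8, on N7, on C9? The two members are about the same in the mean share of their change in bond order that the two forming bonds have made, the charge on N7, the charge on N8, the charge on C9 and the synchronicity, all at the transition state.

Now the end of the path. What does the ring closure deliver in each member? The reaction energy in electronic energy between the separate, relaxed molecules of the two sides at ωB97M-V/def2-TZVP//B3LYP-D3(BJ)/def2-SVP in the gas phase for the chloro member, -71.5 kcal/mol, and that for the trifluoromethyl member, -71.6 kcal/mol, are about the same.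

One atom remains on my list: C2. N7-C2 closes there, beside the changed carbon. I read its charge in both members. The charge on C2 at the transition state of the trifluoromethyl member, -0.12 e, is more positive than that at the transition state of the chloro member, -0.19 e.

Does the charge on C2 at the transition state go with the barrier in this pair?

In this pair the lower barrier in electronic energy above the separated molecules at ωB97M-V/def2-TZVP//B3LYP-D3(BJ)/def2-SVP in the gas phase goes with the less negative charge on C2 at the transition state.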